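Student: Which number do I mean when I say "the barrier" of this step?

Tutor: Begin with the bonds to be made, and read them off the drawn step: `CC(C)/[CH:4]=[S+:8]/[O-:9].C/[CH:3]=[CH:2]/c1ccoc1>>CC(C)[C@H:4]1[S:8][O:9][C@H:2](c2ccoc2)[C@H:3]1C`. Two bonds form, C4-C3 and O9-C2. C4-S8 drops to a single bond. C3-C2 drops to a single bond as well. C4 carries the isopropyl group, C3 the methyl group and C2 the furan ring. On the left S8 bears a positive formal charge and O9 a negative one; on the right both charges are gone, and C4, S8, O9, C2 and C3 make up a five-membered ring. As drawn, from left to right, this step is a 1,3-dipolar cycloaddition of a sulfine (a thiocarbonyl oxide) to an alkene. The saddle point between the two sides is the endo one, with the methyl group as the reference group.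

Two things are open. How high does that saddle point stand above the two molecules we started from? And how does that height change with the method of calculation, with the structures left untouched?

Name the terms of the count before any number: energies are given in electronic energy at ωB97M-V/def2-TZVP//B3LYP-D3(BJ)/def2-SVP in the gas phase, unless something else is named, and a barrier is counted from the separated molecules. On those terms the calculation finds a barrier of 19.0 kcal/mol in electronic energy above the separated molecules at ωB97M-V/def2-TZVP//B3LYP-D3(BJ)/def2-SVP in the gas phase. That is one correct answer to your question, and the same saddle point carries others. Keep the structures fixed and change only the method behind the energy. The barrier in electronic energy above the separated molecules in the gas phase, always with the saddle point and the minima on both sides as optimised at B3LYP-D3(BJ)/def2-SVP, comes to 7.5 kcal/mol at B3LYP-D3(BJ)/def2-SVP, 12.6 kcal/mol at M06-2X/6-311+G(d,p), 14.5 kcal/mol at ωB97X-D/6-311+G(d,p), 12.6 kcal/mol at ωB97X-D/def2-SVP and 19.0 kcal/mol at ωB97M-V/def2-TZVP.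

Each method can also be set beside the one that produced the structures. In the first comparison, in electronic energy in the gas phase, the change from B3LYP-D3(BJ)/def2-SVP to M06-2X/6-311+G(d,p)//B3LYP-D3(BJ)/def2-SVP raises the barrier, counted from the separated molecules, by 5.1 kcal/mol. In the second comparison, in electronic energy in the gas phase, the change from B3LYP-D3(BJ)/def2-SVP to ωB97X-D/6-311+G(d,p)//B3LYP-D3(BJ)/def2-SVP raises the barrier, counted from the separated molecules, by 7.1 kcal/mol. And in the third, in electronic energy in the gas phase, the change from B3LYP-D3(BJ)/def2-SVP to ωB97X-D/def2-SVP//B3LYP-D3(BJ)/def2-SVP raises the barrier, counted from the separated molecules, by 5.2 kcal/mol.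

Where does the step lead? It ends at `CC(C)[C@H]1SO[C@H](c2ccoc2)[C@H]1C`. The path shows a reaction energy of -30.1 kcal/mol in electronic energy between the minima at the two ends of the path at B3LYP-D3(BJ)/def2-SVP in the gas phase. The step has a reaction energy of -26.5 kcal/mol in electronic energy between the minima at the two ends of the path at ωB97M-V/def2-TZVP//B3LYP-D3(BJ)/def2-SVP in the gas phase.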